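The problem as set. Given is the reaction `[H]/N=[C:1]([CH:7]=C)\[C:9](N)=[N:5]\O>>[H]/N=[C:1]1\[N:5](O)[C:9]1(N)[CH:7]=C`. How high is the barrier, and which of the two forming bonds, C9-C7 or C1-N5, is further along at the transition state? On the convention: what follows is electronic energy at B3LYP-D3/TZVP in the gas phase wherever nothing else is named, with each barrier counted from the reactant as the data set optimised it on its own. The RGD1 data set reports no path followed from this saddle point at a DFT level; it assigned the saddle point to this reaction with a trained classifier; the energies, at B3LYP-D3/TZVP, are the set's own, and the bond orders and charges are ours, at B3LYP-D3(BJ)/def2-SVP on the set's geometries.

I read the structures and take the reactant to begin with. C1 carries an imine nitrogen, the vinyl carbon C7 and C9. C9 carries an amino group and a double bond to N5, and N5 carries a hydroxyl group. Now the product. C1, N5 and C9 make a three-membered ring. C7 sits on C9. So I have my list. C9-C7 forms. C1-N5 forms. C1-C7 breaks. C9-N5 drops to a single bond. The reacting atoms C1, C7, C9 and N5 make a ring of four atoms at the saddle point. I commit to that: a vinyl shift between neighbouring carbons, joined to a ring closure by nitrogen.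

Next question: how high is the climb? The forecaster reasoned that the open reactant shares one conjugated system. It reasoned that the product gives this up for a small ring and should therefore lie above the reactant. The forecaster thought the vinyl group could bridge the two carbons and use its own double bond to ease the shift. It reasoned that three bonds reorganise at once and that the nitrogen would have to pivot, so it expected a high barrier.

The calculation gives a barrier in electronic energy at B3LYP-D3/TZVP in the gas phase (above the reactant as the data set optimised it on its own) that comes to 104.6 kcal/mol. On the barrier: the blind forecast of 52.0 kcal/mol for the barrier in electronic energy at B3LYP-D3/TZVP in the gas phase (above the reactant as the data set optimised it on its own) was 52.6 kcal/mol too low. For the two sides I note a reaction energy of 42.3 kcal/mol in electronic energy at B3LYP-D3/TZVP in the gas phase (between the molecules of the two sides, each as the data set optimised it on its own). For the way back the calculation gives a 62.3 kcal/mol reverse barrier in electronic energy at B3LYP-D3/TZVP in the gas phase (above the product as the data set optimised it on its own).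

Next question: where does C7 sit at the saddle point? The forecaster pictured the migrating carbon roughly between its two partners. It expected the breaking bond to be stretched and the forming carbon-carbon bond to be somewhat longer than that.

The saddle point shows C9-C7 at 1.79 Å and C1-N5 at 2.32 Å and C1-C7 at 1.85 Å at the transition state. On the forming carbon-carbon bond: the forecast of 2.15 Å for C9-C7 was 0.36 Å too long. On the breaking bond: the forecast of 1.95 Å for C1-C7 was 0.10 Å too long, which counts as a hit.

Last question: how far has each forming bond come? I need bond orders for that, and a word on what they mean: charges are IAO charges and bond orders are Wiberg bond orders in the IAO basis, at B3LYP-D3(BJ)/def2-SVP on the data set's geometries. On the vinyl bond and the ring closure: C9-C7 has made 52% of its change in bond order at the transition state, and C1-N5 has made 22% of its change in bond order. The same two bonds, set side by side: the bond order of C1-N5 at the transition state, 0.25, is smaller than that of C9-C7, 0.52. The breaking bond has its own share: C1-C7 has made 57% of its change in bond order at the transition state. The bond between C9 and N5 I check as well, and the calculation gives a bond order of 1.19 for C9-N5. As for the whole picture, the transition state is central, with a synchronicity of 0.76 at the transition state.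

In short: a barrier of 104.6 kcal/mol in electronic energy at B3LYP-D3/TZVP in the gas phase (above the reactant as the data set optimised it on its own); C9-C7 further along than C1-N5 at the transition state.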